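Two bonds are at stake in `Clc1ccccc1C(c1ccccc1Cl)[S@H+:5][SiH2-:4]>>Clc1ccccc1C(c1ccccc1Cl)[S:5][SiH3:4]`: Si4-H5 forms and S5-H5 breaks. On the left, S5 carries a formal plus charge and holds H5, Si4 is bonded to it and carries a formal minus charge and two hydrogens, and S5 is also joined to a carbon bearing two chlorinated benzene rings. On the right both formal charges are gone, silicon carries three hydrogens, and sulfur holds silicon and that same carbon. The two chlorinated rings and their carbon stay as drawn on both sides.

As drawn, from left to right, this step is a shift of a hydrogen from sulfur to silicon in the Lewis adduct of a silylene with a single thiol molecule, the second half of the insertion into the S-H bond, computed in the gas phase.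

A chemist planning around this adduct wants to know two things. How high is the climb for H5 on its way from S5 to Si4? And how firm is that figure when the same saddle point is priced by other methods?

A height needs a stated yardstick: energies are given in electronic energy at ωB97M-V/def2-TZVP//B3LYP-D3(BJ)/def2-SVP in the gas phase and a barrier is counted from the reactant at its lowest located minimum, unless something else is named. The move of H5 then comes with a 17.7 kcal/mol barrier above the reactant at its lowest located minimum, in electronic energy at ωB97M-V/def2-TZVP//B3LYP-D3(BJ)/def2-SVP in the gas phase.

That is one quotation of the saddle point, and the same structures can be priced again. Five methods stand side by side here: with the saddle point and the minima on both sides kept as optimised at B3LYP-D3(BJ)/def2-SVP, the barrier in electronic energy above the reactant at its lowest located minimum in the gas phase comes to 14.5 kcal/mol at B3LYP-D3(BJ)/def2-SVP, 16.5 kcal/mol at B3LYP-D3(BJ)/6-31G(d), 17.7 kcal/mol at M06-2X/6-31G(d), 15.4 kcal/mol at ωB97X-D/6-311+G(d,p) and 17.7 kcal/mol at ωB97M-V/def2-TZVP.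

Each can be read against the method that built the geometries. Taking the first of them, with B3LYP-D3(BJ)/def2-SVP as the reference, B3LYP-D3(BJ)/6-31G(d)//B3LYP-D3(BJ)/def2-SVP gives a barrier, counted from the reactant at its lowest located minimum, that is 2.0 kcal/mol higher, in electronic energy in the gas phase. For the next, with B3LYP-D3(BJ)/def2-SVP as the reference, M06-2X/6-31G(d)//B3LYP-D3(BJ)/def2-SVP gives a barrier, counted from the reactant at its lowest located minimum, that is 3.2 kcal/mol higher, in electronic energy in the gas phase. For the third, with B3LYP-D3(BJ)/def2-SVP as the reference, ωB97X-D/6-311+G(d,p)//B3LYP-D3(BJ)/def2-SVP moves the barrier, counted from the reactant at its lowest located minimum, by no more than 0.9 kcal/mol, in electronic energy in the gas phase: the two values count as about the same.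

Where does the step lead once H5 has arrived on Si4?

The step shows a reaction energy that comes to -45.6 kcal/mol between the minima at the two ends of the path, in electronic energy at ωB97M-V/def2-TZVP//B3LYP-D3(BJ)/def2-SVP in the gas phase. It also shows a reaction energy that comes to -43.8 kcal/mol between the minima at the two ends of the path, in electronic energy at B3LYP-D3(BJ)/def2-SVP in the gas phase.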